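`c1coc(-[c:6]2nc[cH:1][n:7][n:9]2)n1.Clc1cccc([C:8]#[CH:5])c1`

Two bonds to make, C1-C8 and C6-C5, and two to break, C1-N7 and N9-C6, in `c1coc(-[c:6]2nc[cH:1][n:7][n:9]2)n1.Clc1cccc([C:8]#[CH:5])c1>>Clc1cccc(-[c:8]2[cH:1]cn[c:6](-c3ncco3)[cH:5]2)c1.[N:9]#[N:7]`. The step drawn here, read from left to right, is a Diels-Alder reaction of a triazine or pyridazine with an alkyne in which dinitrogen leaves in the same kinetic step. From the saddle point the path followed at this level leads down to the aromatic ring and dinitrogen and passes the bicyclic adduct's geometry without stopping at a minimum. The triazine is a six-membered ring with three nitrogens, two of them bonded to each other as N7 and N9, the third unlabelled. Going round the ring: C6, N9, N7, C1, an unlabelled carbon with its hydrogen, the unlabelled nitrogen, and back to C6. C6 carries an oxazole ring, attached through the oxazole carbon that lies between that ring's oxygen and nitrogen. C1 carries a hydrogen. The alkyne is terminal: C5 carries a hydrogen, and C8 carries a phenyl ring with a chlorine meta to the alkyne. C1-C8 joins the hydrogen-bearing ring carbon to the aryl-bearing alkyne carbon, and C6-C5 joins the oxazole-bearing ring carbon to the hydrogen-bearing alkyne carbon. With C1-N7 and N9-C6 broken, N7 and N9 leave as dinitrogen, and N7-N9 ends as the triple bond of that molecule. New in the product is a pyridine ring, with C8-C5 as one of its ring bonds and the unlabelled nitrogen of the triazine as its nitrogen. C6, next to that nitrogen, bears the oxazole ring, and C8 bears the chlorophenyl ring. B3LYP-D3(BJ)/def2-SVP, gas phase, for energies, geometries and harmonic frequencies alike; in this class two molecules meet at the saddle point, and both barriers count from the separated molecules. Vibrations keep half a quantum each even at absolute zero: the zero-point energy; its change on the way to the saddle point goes into the barrier. With zero-point energy the barrier of this step reads 20.5 kcal/mol, in electronic energy 20.1 kcal/mol: they differ by the correction, +0.4 kcal/mol. Four in five corrections among 296 counted steps of this class fall between +0.5 kcal/mol and +1.1 kcal/mol; the median is +0.8 kcal/mol; the step told here lies under that range. The class's lesson for a further step: electronic barrier plus 0.8 kcal/mol for the barrier with zero-point energy; a margin of 0.3 kcal/mol covered at least four in five counted steps. Checked on this step itself: 20.9 kcal/mol from the rule, 20.5 kcal/mol from the calculation, a distance of 0.4 kcal/mol, outside the margin.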